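The groups on the reacting atoms can be read straight off `C=[C:6]([CH:7]=[O:4])[CH:3](N)[OH:8]>>N[CH:3]=[O:8].C=[C:6]=[CH:7][OH:4]`. The reactant is a hemiaminal built on the alpha carbon of acrolein. C3 carries an amino group, a hydroxyl group made up of O8 and H8, and one hydrogen, and its remaining bond runs to C6. C6 is an alkene carbon that bears a methylene end, C3 and the formyl carbon C7, whose oxygen is O4. The bonds that change in this step: a hydrogen-oxygen bond forms, a carbon-carbon bond breaks, a hydrogen-oxygen bond breaks, a carbon-carbon single bond becomes a double bond, a carbon-oxygen single bond becomes a double bond and a carbon-oxygen double bond becomes a single bond; the members of its class, steps that start from one molecule, drawn from two public data sets and recomputed here, share this pattern. In the steps of one class the same bonds change and the same ones share an atom; the members have at most 10 non-hydrogen atoms. One molecule goes in and two come out. O8-H8 breaks and O4-H8 forms, which moves H8 from one oxygen to the other. C3-C6 breaks, and this is the bond that separates the two fragments. C3-O8 rises to a double bond, C6-C7 rises to a double bond, and C7-O4 drops to a single bond. At the saddle point the reacting atoms C3, C6, C7, O4, H8 and O8 form a ring of six atoms. The fragment with C3 is formamide, `N[CH:3]=[O:8]`, where C3 now bears a carbonyl oxygen. The other fragment is a hydroxyallene, `C=[C:6]=[CH:7][OH:4]`, where C6 now has double bonds to both neighbours and O4 is a hydroxyl oxygen on C7. Geometries from B3LYP-D3(BJ)/def2-SVP; on them electronic energies in the gas phase, barriers from the minimum at the reactant end of the path. Between B3LYP-D3(BJ)/def2-SVP and ωB97M-V/def2-TZVP this step's barrier moves by +7.4 kcal/mol: from 33.7 kcal/mol to 41.1 kcal/mol. The 36 steps of its class computed alike show +6.0 kcal/mol in the median for that change, eight of ten between +4.0 kcal/mol and +7.6 kcal/mol: this step lies inside that span. A next step of this class computed alike: its barrier at B3LYP-D3(BJ)/def2-SVP plus the class's median, give or take 2.0 kcal/mol, is what to expect at ωB97M-V/def2-TZVP: it held in eight of ten or more of these steps. Taken as it is, this step's barrier at B3LYP-D3(BJ)/def2-SVP misses the one at ωB97M-V/def2-TZVP by 7.4 kcal/mol; with the median added the sum reads 39.7 kcal/mol and misses by 1.4 kcal/mol: within the allowance. This step is one of the 36 steps counted.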